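Question: for the loss of a hydrogen molecule from `CC(C)(C#N)CO` in a single step, how high is the barrier, and what does the transition state look like?

The forecaster could see the drawn structures, the list of the bonds that change, and the method and medium of the calculation. It could see no energy, no length, no bond order and no charge. The reaction as labelled is `CC(C)(C#N)[CH2:8][OH:3]>>CC(C)(C#N)[CH:8]=[O:3].[H][H]`. The reactant is a primary alcohol. Its carbinol carbon C8 carries the hydrogen H8 and the oxygen O3, and O3 carries the hydrogen H3. C8 is also bonded to a quaternary carbon that bears two methyl groups and a cyano group. On the way to the aldehyde `CC(C)(C#N)[CH:8]=[O:3]` and to `[H][H]`, C8-H8 breaks, O3-H3 breaks, H8-H3 forms, and C8-O3 rises to a double bond. The four reacting atoms C8, H8, H3 and O3 close a ring of four atoms at the transition state.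

Now the forecast. The forecaster reasoned that nothing assists this elimination, so that two strong sigma bonds would have to be given up against one new bond between the hydrogens and the pi part of the carbonyl group. It expected poor orbital overlap in the four-membered arrangement. The forecaster thought that the hydrogen on carbon would be hydridic and the one on oxygen protic, and that these opposite characters would have to be evened out on the way to the nonpolar hydrogen molecule. From all this it expected a very high barrier. The forecaster judged that the substituents on the neighbouring carbon should matter little. It reasoned that the cyano group would pull electrons through the sigma framework and would disfavour positive character on C8, so it guessed the barrier a touch upward. For the geometry the forecaster pictured a product-like transition state, and it expected the bond between the two hydrogens to be mostly made there. It expected the bond from oxygen to hydrogen to be clearly stretched, and it guessed a late transition state.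

Next, the calculation, starting with the geometry. In the reactant minimum the two bonds to be given up stand at their resting lengths, with C8-H8 at 1.11 Å at the reactant end of the path and O3-H3 at 0.96 Å. The new bond between the hydrogens is the one to look at next, and the optimised saddle point has H8-H3 at 1.01 Å at the transition state. The forecast of 1.00 Å for H8-H3 is 0.01 Å shorter than the calculated value and counts as a hit. For reference, the free hydrogen molecule ends with H8-H3 at 0.76 Å at the product end of the path. The hydroxyl bond comes next: the same saddle point shows O3-H3 at 1.39 Å at the transition state. On this length, the forecast of 1.30 Å for O3-H3 is 0.09 Å shorter than the calculated value and counts as a hit. The third bond of the ring appears there with C8-H8 at 1.46 Å.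

How far have the bonds come by then? A word on the measures: the bond orders are of Wiberg's kind, in the IAO basis and the charges are IAO charges, at B3LYP-D3(BJ)/def2-SVP. Bond by bond, H8-H3 stands at 26% of its change in bond order at the transition state, and C8-H8 stands at 59% of its change in bond order. By bond order, H8-H3 is less far along than the mostly made bond that the forecaster expected. For the hydroxyl bond, O3-H3 stands at 80% of its change in bond order. Over the whole set, on average the three forming and breaking bonds stand at 55% of their change in bond order. As to where on the path the saddle point lies, the blind forecast that the transition state would be late does not hold: the transition state is central. The carbonyl bond has a C8-O3 bond order of 1.17 at the transition state, and along the path the bonds change in one stage.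

The energy remains. For what follows, the level is ωB97M-V/def2-TZVP//B3LYP-D3(BJ)/def2-SVP in the gas phase and the energies are given in electronic energy, unless something else is named; a barrier is counted from the minimum at the reactant end of the path. The products lie at a 25.6 kcal/mol reaction energy in electronic energy between the minima at the two ends of the path at ωB97M-V/def2-TZVP//B3LYP-D3(BJ)/def2-SVP in the gas phase. The climb to the four-membered saddle point comes out as a barrier of 90.8 kcal/mol in electronic energy above the minimum at the reactant end of the path at ωB97M-V/def2-TZVP//B3LYP-D3(BJ)/def2-SVP in the gas phase. The blind forecast of 88.0 kcal/mol for the barrier in electronic energy above the minimum at the reactant end of the path at ωB97M-V/def2-TZVP//B3LYP-D3(BJ)/def2-SVP in the gas phase lies 2.8 kcal/mol under the calculated value.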